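`COC(OC)/[CH:4]=[CH:7]\[CH2:5][O:2][C:1]#[N:8]`

The substrate of this case carries a dimethoxymethyl group on C4, one of the two carbons of the double bond C7-C4. The other alkene carbon, C7, is bonded to the methylene carbon C5, and C5 bears O2, the oxygen of a cyanate unit in which O2 is bonded to C1 and C1 is triply bonded to N8. Apart from the dimethoxymethyl group, the chain from C4 to C5 bears only hydrogen. The reaction as drawn is `COC(OC)/[CH:4]=[CH:7]\[CH2:5][O:2][C:1]#[N:8]>>COC(OC)[C@@H:4]([CH:7]=[CH2:5])[N:8]=[C:1]=[O:2]`. As drawn, from left to right, this step is a [3,3]-sigmatropic rearrangement of an allylic cyanate or thiocyanate to an isocyanate or isothiocyanate.

Comparing the two sides of the arrow, N8-C4 forms and O2-C5 breaks. C7-C4 drops to a single bond and C5-C7 rises to a double bond, so the right-hand side has a terminal vinyl group, made of C7 and C5, on C4, next to the dimethoxymethyl group. There C1 stands between O2 and N8 with a double bond to each, and C4 is drawn as a stereocentre. In the calculation the reacting atoms form a ring of six atoms at the transition state.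

The drawing alone leaves the energies and the timing open, and two conventions apply from here on. Unless something else is named, an energy here is an electronic energy at B3LYP-D3(BJ)/def2-SVP in the gas phase and a barrier is counted from the minimum at the reactant end of the path. The bond orders are of Wiberg's kind, in the IAO basis and the charges are IAO charges.

Where on the path does the transition state lie? The transition state is reached at 32% of the stretch of the path in which the bonds change. Look there at N8 with C4 and at O2 with C5: 32% of the way along the stretch of the path in which the bonds change, the electronic energy at B3LYP-D3(BJ)/def2-SVP in the gas phase lies 17.0 kcal/mol above the minimum at the reactant end of the path; N8-C4 measures 2.44 Å (bond order 0.18), O2-C5 measures 2.05 Å (0.34). How high is the transition state? The calculation puts the climb at a barrier of 17.0 kcal/mol above the minimum at the reactant end of the path, in electronic energy at B3LYP-D3(BJ)/def2-SVP in the gas phase. Beside it stands a barrier of 21.0 kcal/mol above the minimum at the reactant end of the path, in electronic energy at ωB97M-V/def2-TZVP//B3LYP-D3(BJ)/def2-SVP in the gas phase.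

Which of the two drawn bonds, N8-C4 or O2-C5, has come further at the transition state? O2-C5 is further along than N8-C4 at the transition state. And how far along is the transition state as a whole? At the transition state the two forming and breaking bonds stand, on average, at 39% of their change in bond order; under 40% counts as early and over 60% as late, so it is early; the per cent of the stretch measures something else, the place on the way. Do N8-C4 and O2-C5 change together or one after the other? Along the path N8-C4 lags behind O2-C5. At which places of the stretch does each bond reach the midpoint of its change? O2-C5 reaches half of its change at 26% of the stretch of the path in which the bonds change, and N8-C4 reaches half of its change at 60% of that stretch. The path runs in one stage.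

The same two bonds, N8-C4 and O2-C5, are the ones to look at once more: 100% of the way along the stretch of the path in which the bonds change, the electronic energy at B3LYP-D3(BJ)/def2-SVP in the gas phase lies 14.3 kcal/mol below the minimum at the reactant end of the path; N8-C4 measures 1.52 Å (bond order 0.89), O2-C5 measures 2.84 Å (0.01). In the calculation, from the point at 100% of that stretch the energy has 16.5 kcal/mol yet to fall to the minimum at the product end of the path. The step as computed has a -30.8 kcal/mol reaction energy between the minima at the two ends of the path, in electronic energy at B3LYP-D3(BJ)/def2-SVP in the gas phase.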